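Bonds to make and break in `N[CH:3]1[CH2:6][NH:8][CH:1]1O>>N/[CH:3]=[CH:1]\O.[NH:8]=[CH2:6]`: C3-C6 and C1-N8 break, while C1-C3 and C6-N8 each rise to a double bond. A class means here the same pattern of bonds that form, break or change their order, between the same elements; its members are steps of two public data sets, computed anew. The reactant is an azetidine, a saturated four-membered ring of three carbons and one nitrogen. Going round it: C1, C3, C6, N8, and back to C1. C1 is a ring carbon bearing a hydroxyl group and one hydrogen, bonded to both C3 and N8. C3 bears an amino group and one hydrogen, and is bonded to C6. C6 is the methylene carbon of the ring, with two hydrogens, between C3 and N8. N8 is the ring nitrogen and bears one hydrogen. The amino and hydroxyl groups stand on neighbouring ring carbons, and the drawing carries no formal charges and no stereo marks on the reactant. The two bonds that break lie on opposite sides of the ring and share no atom. Atoms that were apart in the reactant stay apart, and every hydrogen stays on the atom that held it. One molecule gives two. One product is `N/[CH:3]=[CH:1]\O`, an enol whose new double bond carries the hydroxyl group on C1 and the amino group on C3, the two groups drawn cis. The other is `[CH2:6]=[NH:8]`, methanimine, with its new double bond between C6 and N8. At the saddle point the reacting atoms C1, C3, C6 and N8 make up a ring of four atoms. Barriers from the minimum at the reactant end of the path, in electronic energy, in the gas phase, on geometries optimised at B3LYP-D3(BJ)/def2-SVP. At M06-2X/def2-TZVP this step's barrier is 77.1 kcal/mol, at ωB97M-V/def2-TZVP 77.6 kcal/mol: a move by +0.5 kcal/mol. The 85 steps of its class computed alike show +0.6 kcal/mol in the median for that change, eight of ten between -0.3 kcal/mol and +1.7 kcal/mol: this step lies inside that span. Add the class's median to a barrier at M06-2X/def2-TZVP: in eight of ten or more of these steps the sum lay within 1.1 kcal/mol of the barrier at ωB97M-V/def2-TZVP; on a next step of the class allow for as much. For this step too the sum came within the allowance: 77.7 kcal/mol, 0.1 kcal/mol from its barrier at ωB97M-V/def2-TZVP; with nothing added the two barriers lie 0.5 kcal/mol apart; this step is itself among the 85 steps counted.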